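`CNC(=O)/[CH:9]=[CH:3]/[CH2:1][O:4][C:6](C)=[CH2:2]`

The bond to be made is C2-C9, and the bond to be broken is O4-C1. In the same step, C6-O4 rises to a double bond, C1-C3 rises to a double bond, C2-C6 drops to a single bond and C3-C9 drops to a single bond. The reactant, `C=C(C)OC/C=C/C(=O)NC`, labelled `CNC(=O)/[CH:9]=[CH:3]/[CH2:1][O:4][C:6](C)=[CH2:2]`, is an open-chain ether with O4 as its linking atom. On one side of O4 stands C6, a carbon that carries a methyl group and is double-bonded to the methylene carbon C2. On the other side stands the methylene carbon C1, attached to C3, and C3 is double-bonded to C9. C3 and C9 each carry one hydrogen. C9 also bears the amide group: the carbonyl carbon of that group is attached directly to C9, and its nitrogen carries one methyl group and one hydrogen. The amide group and C1 are drawn trans across the double bond between C3 and C9. At the saddle point, O4, C1, C3, C9, C2 and C6, in that order, form a ring of six atoms with a boat shape. The product, `C=C[C@H](CC(C)=O)C(=O)NC`, labelled `CNC(=O)[C@@H:9]([CH2:2][C:6](C)=[O:4])[CH:3]=[CH2:1]`, is an open-chain ketone that also holds the amide group. C6 is its ketone carbon, with O4 as the carbonyl oxygen, and the methyl group stays on C6. C2 is a methylene link between C6 and C9. The amide group stays on C9, which is a stereocentre drawn with one configuration and carries four different substituents: a hydrogen, the amide carbonyl carbon, C2 and C3. C3 and C1 make up a vinyl group on C9, with C1 as its methylene end.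

A card of this reaction's class is counted over 42 reactions that we have computed ourselves, each with a path that joins its two ends; each is, as drawn, a Claisen-type [3,3]-sigmatropic rearrangement of an allyl vinyl or allyl aryl ether, sulfide or amine; all of them are computed here along the path that passes through a boat-shaped saddle point, start from a 2,6-disubstituted allyl vinyl ether, and vary in the (E) group on the end carbon of the allyl part, with a methyl group on the oxygen-bearing vinyl carbon. At ωB97M-V/def2-TZVP//B3LYP-D3(BJ)/def2-SVP in the gas phase, all energies are electronic; a barrier counts from the minimum at the reactant end of the path. Eight of ten barriers of the card lie between 33.7 kcal/mol and 35.5 kcal/mol; the median is 34.9 kcal/mol. Tried on its own members, each left out in turn, the median of the others misses the calculated barrier by 0.5 kcal/mol on the mean; 98% of these estimates lie within two kcal/mol. The card's estimate for this reaction, made without it, comes to 34.9 kcal/mol. Computed for this reaction itself, the barrier is 35.1 kcal/mol. Among the card's barriers this one lies inside the span that holds eight of ten. The estimate missed by 0.2 kcal/mol, too low; that is smaller than the card's mean error of 0.5 kcal/mol. At the saddle point, C2-C9 measures 2.38 Å to 2.45 Å in eight of ten of the card's reactions, 2.42 Å by the card's estimate and 2.42 Å in the calculation; O4-C1 measures 1.93 Å to 2.02 Å in eight of ten of the card's reactions, 1.97 Å by the card's estimate and 1.95 Å in the calculation. As judged by how far its bonds have changed, the saddle point is central.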